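`[H]/[C-:3]=C(\N)[N+:2](=C)[CH3:8]`

The bond C8-C3 has to form and the bond C8-N2 has to break in the reaction `[H]/[C-:3]=C(\N)[N+:2](=C)[CH3:8]>>C=[N:2]/C(N)=[CH:3]\[CH3:8]`. In this step, as in every member of its class, a carbon-carbon bond forms and a carbon-nitrogen bond breaks; the members are steps that start from one molecule, all from a public data set and recomputed here. The class takes in which changing bonds share an atom and leaves out all else in a structure; in size the members go up to 10 non-hydrogen atoms. The reactant is one open-chain molecule with six non-hydrogen atoms. Its middle carbon, which has no label, carries an amino group and is joined by a double bond to C3 and by a single bond to N2. C3 bears one hydrogen and a formal negative charge. N2 bears a formal positive charge and has three partners: the middle carbon, the methyl carbon C8, and a methylene end tied to it by a double bond. The two formal charges cancel, and the molecule as a whole is neutral. N2 and C3 flank the middle carbon, so the methyl group shifts between two atoms joined through that carbon. In the product the new bond is C8-C3: C3 now bears the methyl group and its hydrogen and has no formal charge, and N2, with C8-N2 lost, is a neutral nitrogen bonded to the middle carbon and the methylene end. Gas phase, electronic energies, barriers from the minimum at the reactant end of the path; the geometries come from B3LYP-D3(BJ)/def2-SVP. The barrier of this step: 39.2 kcal/mol at B3LYP/def2-SVP; 39.3 kcal/mol at B3LYP-D3(BJ)/def2-SVP; the move, +0.1 kcal/mol. For that change the class's median is +0.3 kcal/mol over 155 steps computed alike; eight of ten lie between -0.3 kcal/mol and +0.8 kcal/mol; this step lies inside that span. In the median the class hardly moves, by +0.3 kcal/mol: what matters is the allowance; take the barrier at B3LYP/def2-SVP of a next step computed alike and add the median of its class; the barrier at B3LYP-D3(BJ)/def2-SVP should lie within 0.6 kcal/mol of that: of the steps counted, eight of ten or more bear that out. Taken as it is, this step's barrier at B3LYP/def2-SVP misses the one at B3LYP-D3(BJ)/def2-SVP by 0.1 kcal/mol; the sum with the median, 39.5 kcal/mol, is 0.2 kcal/mol off, within the allowance; here the barrier at B3LYP/def2-SVP taken as it is lies nearer than the sum. The 155 steps counted include this step.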